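In the furan `CC[c:3]1o[cH:8][cH:5][cH:4]1` an ethyl group stands on C3, while C8, the other ring carbon bonded to the ring oxygen, carries only hydrogen. In the aldehyde `COC(=O)C[CH:9]=[O:1]` the carbonyl carbon C9 bears hydrogen and a methylene group that leads on to the methyl ester, and O1 is the carbonyl oxygen. The step as drawn is `CC[c:3]1o[cH:8][cH:5][cH:4]1.COC(=O)C[CH:9]=[O:1]>>CC[C@:3]12O[C@H:8]([CH:5]=[CH:4]1)[O:1][C@@H:9]2CC(=O)OC`. Two bonds form, C3-C9 and C8-O1. C9-O1 drops to a single bond, C3-C4 and C5-C8 drop to single bonds, and C4-C5 rises to a double bond. On this endo path the reacting atoms form a ring of six atoms at the transition state.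

The step drawn here, read from left to right, is a hetero-Diels-Alder reaction of a diene with a heterodienophile.

The forecaster reasoned that the furan ring must give up its aromatic stabilization on the way to the transition state. That loss was expected to push the barrier above that of an ordinary diene. The forecaster argued that turning the strong carbonyl double bond into single bonds would recover less energy than turning a carbon-carbon double bond would. From the structures one would expect a relatively high barrier and a slightly exothermic reaction.

How high is the saddle point? Here the level is ωB97M-V/def2-TZVP//B3LYP-D3(BJ)/def2-SVP in the gas phase, energies are told in electronic energy and a barrier is measured from the separated molecules, save where something else is named. The calculation finds a 21.1 kcal/mol barrier above the separated molecules, in electronic energy at ωB97M-V/def2-TZVP//B3LYP-D3(BJ)/def2-SVP in the gas phase. As for the height of the saddle point, the blind forecast of 29.0 kcal/mol for the barrier in electronic energy above the separated molecules at ωB97M-V/def2-TZVP//B3LYP-D3(BJ)/def2-SVP in the gas phase came out 7.9 kcal/mol too high.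

The first correction leads to a 23.2 kcal/mol barrier above the separated molecules, in electronic energy with zero-point energy at ωB97M-V/def2-TZVP//B3LYP-D3(BJ)/def2-SVP in the gas phase. The next kind of energy brings a 22.2 kcal/mol barrier above the separated molecules, in enthalpy at ωB97M-V/def2-TZVP//B3LYP-D3(BJ)/def2-SVP in the gas phase. The step to free energy yields a 37.9 kcal/mol barrier above the separated molecules, in free energy (harmonic, 1 atm) at ωB97M-V/def2-TZVP//B3LYP-D3(BJ)/def2-SVP in the gas phase. The treatment of low modes after Grimme places each vibration's entropy between that of a harmonic oscillator and that of a free rotor, closer to the rotor the softer the vibration, and it leaves zero-point energy and enthalpy harmonic. This treatment gives a 38.0 kcal/mol barrier above the separated molecules, in free energy (low modes after Grimme, 1 atm) at ωB97M-V/def2-TZVP//B3LYP-D3(BJ)/def2-SVP in the gas phase. A change of standard state then leads to a 36.0 kcal/mol barrier above the separated molecules, in free energy (harmonic, 1 M) at ωB97M-V/def2-TZVP//B3LYP-D3(BJ)/def2-SVP in the gas phase. Its counterpart under the Grimme treatment is a 36.1 kcal/mol barrier above the separated molecules, in free energy (low modes after Grimme, 1 M) at ωB97M-V/def2-TZVP//B3LYP-D3(BJ)/def2-SVP in the gas phase.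

The choice of level is the next variable. Level after level on the same structures (the saddle point and the minima on both sides, from B3LYP-D3(BJ)/def2-SVP), the barrier in electronic energy above the separated molecules in the gas phase reads 19.2 kcal/mol at B3LYP-D3(BJ)/def2-SVP, 18.1 kcal/mol at M06-2X/6-31G(d), 22.3 kcal/mol at ωB97X-D/6-311+G(d,p) and 21.1 kcal/mol at ωB97M-V/def2-TZVP. Going from B3LYP-D3(BJ)/def2-SVP to ωB97X-D/6-311+G(d,p)//B3LYP-D3(BJ)/def2-SVP, in electronic energy in the gas phase, raises the barrier, counted from the separated molecules, by 3.1 kcal/mol.

Continuum media come last. At B3LYP-D3(BJ)/def2-SVP, in electronic energy, a conductor-like polarizable continuum model of acetonitrile in place of the gas phase raises the barrier, counted from the separated molecules, by 1.2 kcal/mol; at B3LYP-D3(BJ)/def2-SVP, in electronic energy, the SMD (solvation model based on density) continuum model of acetonitrile in place of the gas phase raises the barrier, counted from the separated molecules, by 1.8 kcal/mol. At B3LYP-D3(BJ)/def2-SVP, in electronic energy, a conductor-like polarizable continuum model of toluene in place of the gas phase moves the barrier, counted from the separated molecules, by 0.7 kcal/mol: the two values count as about the same; at B3LYP-D3(BJ)/def2-SVP, in electronic energy, the SMD (solvation model based on density) continuum model of toluene in place of the gas phase raises the barrier, counted from the separated molecules, by 1.5 kcal/mol.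

What remains is where the step leads. The geometry's own level has a 10.7 kcal/mol reaction energy between the minima at the two ends of the path, in electronic energy at B3LYP-D3(BJ)/def2-SVP in the gas phase. The path closes with a 4.2 kcal/mol reaction energy between the minima at the two ends of the path, in electronic energy at ωB97M-V/def2-TZVP//B3LYP-D3(BJ)/def2-SVP in the gas phase. The step also carries a -1.3 kcal/mol reaction energy between the separate, relaxed molecules of the two sides, in electronic energy at ωB97M-V/def2-TZVP//B3LYP-D3(BJ)/def2-SVP in the gas phase. The blind forecast of -4.0 kcal/mol for the reaction energy in electronic energy between the separate, relaxed molecules of the two sides at ωB97M-V/def2-TZVP//B3LYP-D3(BJ)/def2-SVP in the gas phase came out 2.7 kcal/mol too low.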